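Here you have a methoxy group on one reacting carbon and an isobutyl group on the carbon next to it: `CC(C)C[CH2:5][C:1][O:8]C>>CC(C)C/[CH:5]=[CH:1]\[O:8]C`. As drawn, from left to right, this step is a 1,2-shift of hydrogen in a singlet carbene.

What is the molecule on the left? Start at C1. As drawn, it carries two bonds, one to O8 and one to C5, and it bears no hydrogen, so C1 is the carbene carbon. O8 belongs to the methoxy group, which puts an oxygen directly on the carbene carbon, and that oxygen bears a methyl group. What sits on C5? C5 is a methylene carbon: it holds H5, a second hydrogen, C1 and the isobutyl group. That group reaches C5 through a methylene carbon of its own, and its branch point carries two methyl groups.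

Which bonds change? Look at H5 and its two carbons. H5-C1 forms, and H5-C5 breaks in the same step. C5-C1 rises to a double bond. And O8-C1? The drawn structures give it as a single bond on both sides, and the methoxy group stays on C1. The isobutyl group keeps all its bonds as drawn.

What is new on the right? C1 now bears one hydrogen, the former H5, beside the methoxy group, and C5 bears one hydrogen beside the isobutyl group. The methoxy and isobutyl groups are drawn on the same side of the new double bond.

In this class one molecule passes through the saddle point; level, geometries and harmonic frequencies: B3LYP-D3(BJ)/def2-SVP, gas phase; both barriers count from the reactant at its lowest located minimum. Zero-point energy is what a molecule's vibrations keep at absolute zero; a barrier takes in its change from starting point to saddle point. 19.7 kcal/mol in electronic energy, 17.4 kcal/mol with zero-point energy: a correction of -2.3 kcal/mol. 117 reactions counted for the class: a median correction of -2.0 kcal/mol, four in five between -2.6 kcal/mol and -1.6 kcal/mol. Among these reactions a correction of -2.0 kcal/mol brought the electronic barrier to the one with zero-point energy, within a margin of 0.6 kcal/mol, in at least four cases in five. For this reaction the median correction gives 17.7 kcal/mol, the computed barrier 17.4 kcal/mol: a gap of 0.3 kcal/mol, inside the margin.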